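The step is drawn as `O=C[NH:3][C@H:7](CO)[CH3:8]>>O=C[NH+:3]=[C-:7]CO.[CH4:8]`. The single reactant `[CH3:8][C@@H:7](CO)[NH:3]C=O` is built around C7, a stereocentre that carries four different groups: the methyl carbon C8, the hydrogen H7, a hydroxymethyl group and the nitrogen N3. Besides its bond to C7, N3 bears one hydrogen and a formyl group, whose carbon is double-bonded to oxygen, and the hydroxyl oxygen stands on the carbon next to C7. C8 bears three hydrogens besides H7's neighbour C7, to which it is bonded. What changes in this step is this: a carbon-hydrogen bond forms, a carbon-carbon bond breaks, a carbon-hydrogen bond breaks and a carbon-nitrogen single bond becomes a double bond; the class of this step holds steps that start from one molecule, taken from two public data sets and computed anew, that share one pattern of such changes with it. The class takes in which changing bonds share an atom and leaves out all else in a structure; in size the members go up to 10 non-hydrogen atoms.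

The four reacting atoms are N3, C7, C8 and H7, and all three atoms of the ring at the saddle point are among them: C7, C8 and H7 form that three-membered ring, with N3 outside it. Two bonds at C7 break in this one step: C8-C7 and C7-H7. The single bond that forms, C8-H7, joins the two atoms released from C7 and completes the methane molecule `[CH4:8]`, in which C8 bears four hydrogens. C7-N3 rises to a double bond. In the other product, `O=C[NH+:3]=[C-:7]CO`, C7 has lost its stereocentre: it bears no hydrogen, has the hydroxymethyl carbon and N3 as its two neighbours and carries a formal negative charge, while N3 carries a formal positive charge.

In this class one molecule passes through the saddle point; its barriers here are measured from the minimum at the reactant end of the path, at B3LYP-D3(BJ)/def2-SVP, on that level's own geometries and harmonic frequencies, the gas ideal at 1 atm, 298.15 K. Zero-point energy, thermal enthalpy and entropy all change on the way up; the first two changes, and minus the temperature times the third, make the electronic barrier a free energy of activation. This step has an electronic barrier of 84.5 kcal/mol; in free energy it stands at 78.7 kcal/mol: a correction of -5.8 kcal/mol. -0.6 kcal/mol is the entropy term by itself: translation and nearly all rotation of the single molecule carry through to the saddle point unchanged. 89 of this class's steps give a median correction of -5.5 kcal/mol; their middle four fifths span -6.4 kcal/mol to -4.3 kcal/mol; the step told here lies inside that range. With 5.5 kcal/mol taken off, the electronic barrier met the barrier in free energy within 1.2 kcal/mol in at least four of five counted steps; the same serves for a further step of the class. Here: 84.5 kcal/mol less 5.5 kcal/mol leaves 79.0 kcal/mol, against 78.7 kcal/mol computed: 0.3 kcal/mol apart, inside the margin.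

How often such an estimate holds was counted on some computed cases of the class; for further cases it may hold less often.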